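In `C[C:9]1(C)[CH:1]=[CH:3][CH:2]=[C:6](c2ccc([N+](=O)[O-])cc2)[S:7]1>>C[C:9](C)=[CH:1]/[CH:3]=[CH:2]\[C:6](c1ccc([N+](=O)[O-])cc1)=[S:7]`, two methyl groups sit on C9, the saturated ring carbon, and a phenyl group bearing a nitro group sits on C6. Sulfur S7 is bonded to both of these carbons and carries no other group. The ring as drawn has six atoms, S7, C9, C1, C3, C2 and C6, with double bonds at C1-C3 and C2-C6, and C1, C3 and C2 each carry one hydrogen. As drawn, from left to right, this step is a six-electron ring opening of a 2H-thiopyran, in which the bond from sulfur to the saturated ring carbon breaks, to an open-chain thiocarbonyl compound with a cis middle double bond. Reading the two sides against each other, S7-C9 breaks. S7-C6 rises to a double bond. C9-C1 rises to a double bond, and C3-C2 does the same. C1-C3 drops to a single bond, and so does C2-C6. The carbon with the two methyl groups thus ends in the chain as one end of a double bond, and the carbon with the aryl group ends doubly bonded to sulfur.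

The saddle point and the minima on both sides were optimised at B3LYP-D3(BJ)/def2-SVP, and every other level taken up here is a single point on those same structures. Two questions stand open. How high is the saddle point above the ring, and what energy separates the ring from the open chain? And how far does each of these numbers differ from one level to another?

The level is B3LYP-D3(BJ)/def2-SVP in the gas phase and the energies are given in electronic energy, unless something else is named; a barrier is counted from the reactant at its lowest located minimum. For this ring opening, the calculation gives a barrier of 23.6 kcal/mol in electronic energy above the reactant at its lowest located minimum at B3LYP-D3(BJ)/def2-SVP in the gas phase. Ring and open chain stand apart by a reaction energy of 12.7 kcal/mol in electronic energy between the separate, relaxed molecules of the two sides at B3LYP-D3(BJ)/def2-SVP in the gas phase.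

The basis set changes next, and the functional stays. With that change, the ring opening has a barrier of 24.0 kcal/mol in electronic energy above the reactant at its lowest located minimum at B3LYP-D3(BJ)/def2-TZVP//B3LYP-D3(BJ)/def2-SVP in the gas phase. Ring and open chain are then separated by a reaction energy of 12.7 kcal/mol in electronic energy between the separate, relaxed molecules of the two sides at B3LYP-D3(BJ)/def2-TZVP//B3LYP-D3(BJ)/def2-SVP in the gas phase. In electronic energy in the gas phase, the change from B3LYP-D3(BJ)/def2-SVP to B3LYP-D3(BJ)/def2-TZVP//B3LYP-D3(BJ)/def2-SVP moves the barrier, counted from the reactant at its lowest located minimum, by 0.4 kcal/mol, which counts as about the same.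

A different functional comes next, taken in two basis sets. The same saddle point and minima yield a barrier of 29.5 kcal/mol in electronic energy above the reactant at its lowest located minimum at M06-2X/6-31G(d)//B3LYP-D3(BJ)/def2-SVP in the gas phase. The open chain comes with a reaction energy of 17.2 kcal/mol in electronic energy between the separate, relaxed molecules of the two sides at M06-2X/6-31G(d)//B3LYP-D3(BJ)/def2-SVP in the gas phase. In electronic energy in the gas phase, the change from B3LYP-D3(BJ)/def2-SVP to M06-2X/6-31G(d)//B3LYP-D3(BJ)/def2-SVP raises the barrier, counted from the reactant at its lowest located minimum, by 5.9 kcal/mol. The second basis set brings a barrier of 28.8 kcal/mol in electronic energy above the reactant at its lowest located minimum at M06-2X/6-311+G(d,p)//B3LYP-D3(BJ)/def2-SVP in the gas phase. For the two sides of the step, the calculation has a reaction energy of 17.4 kcal/mol in electronic energy between the separate, relaxed molecules of the two sides at M06-2X/6-311+G(d,p)//B3LYP-D3(BJ)/def2-SVP in the gas phase. In electronic energy in the gas phase, the change from B3LYP-D3(BJ)/def2-SVP to M06-2X/6-311+G(d,p)//B3LYP-D3(BJ)/def2-SVP raises the barrier, counted from the reactant at its lowest located minimum, by 5.2 kcal/mol.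

Two further functionals remain, each with a basis set of its own. The ring opening here has a barrier of 28.6 kcal/mol in electronic energy above the reactant at its lowest located minimum at PBE0-D3(BJ)/def2-TZVP//B3LYP-D3(BJ)/def2-SVP in the gas phase, and its two sides are separated by a reaction energy of 17.8 kcal/mol in electronic energy between the separate, relaxed molecules of the two sides at PBE0-D3(BJ)/def2-TZVP//B3LYP-D3(BJ)/def2-SVP in the gas phase. In electronic energy in the gas phase, the change from B3LYP-D3(BJ)/def2-SVP to PBE0-D3(BJ)/def2-TZVP//B3LYP-D3(BJ)/def2-SVP raises the barrier, counted from the reactant at its lowest located minimum, by 5.0 kcal/mol. The last single point brings a barrier of 28.5 kcal/mol in electronic energy above the reactant at its lowest located minimum at ωB97X-D/6-311+G(d,p)//B3LYP-D3(BJ)/def2-SVP in the gas phase. Ring and open chain there stand apart by a reaction energy of 15.7 kcal/mol in electronic energy between the separate, relaxed molecules of the two sides at ωB97X-D/6-311+G(d,p)//B3LYP-D3(BJ)/def2-SVP in the gas phase. In electronic energy in the gas phase, the change from B3LYP-D3(BJ)/def2-SVP to ωB97X-D/6-311+G(d,p)//B3LYP-D3(BJ)/def2-SVP raises the barrier, counted from the reactant at its lowest located minimum, by 4.9 kcal/mol.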